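Start with the drawing and with the groups at the reacting atoms: `C[c:3]1[n:2][n:5][cH:4][n:9][n:10]1.C1CC1[CH:7]=[CH2:8]>>C[C@@:3]12[N:2]=[N:5][C@@H:4]([N:9]=[N:10]1)[CH2:8][C@H:7]2C1CC1`. The step drawn here, read from left to right, is a Diels-Alder reaction of an azine with an alkene.

The azine is a six-membered ring of four nitrogens and two carbons. The two ring carbons, C3 and C4, are kept apart by two nitrogen pairs, N2 and N5 on one side, N10 and N9 on the other. C3 carries a methyl group, with N2 and N10 as its ring neighbours. C4 carries a hydrogen, with N5 and N9 as its ring neighbours. The four nitrogens carry no substituents.

The alkene has two reacting carbons. C7 carries a hydrogen and a cyclopropyl group, bonded through one carbon of that three-membered ring. C8 is a methylene end with two hydrogens. The labels pair the methyl-bearing ring carbon with the cyclopropyl-bearing alkene carbon, and the hydrogen-bearing ring carbon with the methylene end.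

Two bonds form, C3-C7 and C4-C8, and no bond breaks. On the alkene side, C7-C8 drops to a single bond. All six bonds of the azine ring change. C3-N2 drops to a single bond, and so do C3-N10, N5-C4 and N9-C4. N2-N5 rises to a double bond, and so does N10-N9.

What is new in the product is a bicyclic skeleton: C3 and C4 are joined by three two-atom bridges, one of N2 and N5, one of N10 and N9, and one of C7 and C8. C3 now bears its methyl group, two nitrogens and C7. C4 bears its hydrogen, two nitrogens and C8.

In this class two molecules meet at the saddle point; level, geometries and harmonic frequencies: B3LYP-D3(BJ)/def2-SVP; ideal gases, 298.15 K, 1 atm each; barriers count from the separated molecules. The Gibbs free energy of activation is the electronic barrier plus the changes in zero-point energy and thermal enthalpy, plus the entropy term, which is minus the temperature times the change in entropy. A correction of +16.5 kcal/mol leads from 10.0 kcal/mol in electronic energy to 26.5 kcal/mol in free energy. The entropy term alone comes to +15.5 kcal/mol: at the saddle point two molecules move as one unit, and free motion has turned into vibration. Over 223 counted reactions of the class: a median of +16.0 kcal/mol, +15.1 kcal/mol to +17.0 kcal/mol for four in five; here it lies inside that range. What to try on a further reaction of the class: add 16.0 kcal/mol, allow a margin of 1.0 kcal/mol; at least four cases in five stayed inside that. Here: 26.0 kcal/mol by the sum, 26.5 kcal/mol by the calculation: 0.5 kcal/mol apart, inside the margin.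

How often such an estimate holds was counted on some computed cases of the class; for further cases it may hold less often.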